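What stands at the reacting atoms in `C[N+:5](C)([CH2:7][CH3:6])[CH-:3][c:1]1ccccn1>>[CH2:6]=[CH2:7].C[N:5](C)[CH2:3][c:1]1ccccn1`? The single molecule on the left has a positively charged nitrogen, N5, which carries two methyl groups, the negatively charged carbon C3 and an ethyl group attached through C7. The positive N5 and the negative C3 are directly bonded. A pyridine ring is attached to C3 through C1, a ring carbon beside the ring nitrogen.

What sits on the ethyl group? C7 bears two hydrogens and C6 bears three, with H6 among them. Neither carbon has any further substituent.

As drawn, from left to right, this step is an alpha',beta elimination of a free ammonium ylide over five centres, the ylide carbon taking the beta hydrogen, giving an alkene and a tertiary amine.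

What stands on the right? There are two molecules. One is ethene, built from C6 and C7. The other is the tertiary amine, in which N5 is neutral and C3 is an uncharged methylene carbon bearing the former H6. Neither product carries a formal charge.

Which bonds are new, and which are gone? One bond is new: H6-C3 forms. Two are lost: H6-C6 breaks and C7-N5 breaks. C6-C7 rises to a double bond.

A reaction energy here is the product side's energy less the reactant side's, taken between the separate, relaxed molecules of the two sides; the class is one in which one molecule becomes two; a single level serves throughout, B3LYP-D3(BJ)/def2-SVP in the gas phase, for geometries and harmonic frequencies too; each species counts as an ideal gas at 1 atm, 298.15 K. In electronic energy the reaction energy is -13.3 kcal/mol, in free energy -28.5 kcal/mol: this step's correction comes to -15.2 kcal/mol. By itself the entropy term is -12.5 kcal/mol: each of the two products has translation and rotation of its own, where the one reactant had a single share; beside the entropy term stands -2.7 kcal/mol of zero-point energy and thermal enthalpy. Whatever the class, over 8,144 computed steps in which one molecule becomes two, the largest with 24 non-hydrogen atoms, the correction has a median of -15.1 kcal/mol, and four in five lie between -17.1 kcal/mol and -13.3 kcal/mol; where no class is known, take 15.1 kcal/mol off the electronic reaction energy and keep a margin of 2.0 kcal/mol. That margin comes from the steps counted, most of which lose a small molecule, and does not hold for every class: many steps that split a molecule take off about 18 kcal/mol. The 34 steps counted for this class have their median correction at -14.8 kcal/mol, and four in five of the corrections lie between -15.4 kcal/mol and -14.6 kcal/mol; this step's own correction lies inside that range. For a further step of the class: take 14.8 kcal/mol off its electronic reaction energy to obtain the one in free energy; margin 0.6 kcal/mol (how far that range reaches from its median); both margins are on the correction between the two kinds of energy, neither on the level's own error. The coarser rule, worked on this step, gives -28.4 kcal/mol where the calculation has -28.5 kcal/mol: 0.1 kcal/mol apart, inside the coarser rule's margin of 2.0 kcal/mol. The class's rule yields -13.3 kcal/mol less 14.8 kcal/mol, that is -28.1 kcal/mol, and leaves 0.4 kcal/mol to the computed -28.5 kcal/mol: inside the class's margin of 0.6 kcal/mol; of the two the rule by the count of molecules lands nearer.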